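The bonds to be made in `F[C:9][F:3].FC(F)(F)OC[C:1]#[CH:7]>>FC(F)(F)OC[C:1]1=[CH:7][C@:9]1(F)[F:3]` are C9-C7 and C9-C1. As drawn, from left to right, this step is an addition of a singlet carbene to an alkyne (a cyclopropene forms).

What are the two molecules? The carbene `F[C:9][F:3]` consists of a single carbon, C9, and three atoms in all: C9 has two bonds, one to F3 and one to a second fluorine atom that carries no label. The alkyne `[CH:7]#[C:1]COC(F)(F)F` is a terminal alkyne with a triple bond between C1 and C7.

What sits at the alkyne carbons? C7 stands at the end of the chain and bears one hydrogen. C1 bears a methylene group, that methylene is tied to an oxygen atom, and the oxygen carries the trifluoromethyl group. The two ends of the triple bond therefore bear different groups.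

Does anything have to break? No bond breaks as drawn, and every atom of the two reactants stands in the product. The link between C1 and C7 survives: C7-C1 is a triple bond in the alkyne and a double bond in the product.

Which atoms take part in the new bonds? C9 is the partner in both of them, and its other end is C7 in one and C1 in the other. One carbon of the carbene thus ends up bound to both carbons of the former triple bond.

What is new in the product? A three-membered ring of C1, C7 and C9 stands there, with its double bond between C1 and C7. C9 now bears two ring bonds beside F3 and the second fluorine.

The geometries come from B3LYP-D3(BJ)/def2-SVP; the barriers, electronic energies in the gas phase, count from the separated molecules. The barrier of this step: 3.0 kcal/mol at B3LYP-D3(BJ)/def2-SVP; 6.5 kcal/mol at B3LYP-D3(BJ)/def2-TZVP; the move, +3.5 kcal/mol. That move has a median of +2.9 kcal/mol in its class (35 steps computed alike) and runs from +2.4 kcal/mol to +3.5 kcal/mol in eight of ten: this step lies at the upper edge of that span. The barrier at B3LYP-D3(BJ)/def2-SVP with the class's median added came within 0.6 kcal/mol of the barrier at B3LYP-D3(BJ)/def2-TZVP in eight of ten or more of these steps: allow for as much on a next step of the class. For this step too the sum came within the allowance: 5.9 kcal/mol, 0.6 kcal/mol from its barrier at B3LYP-D3(BJ)/def2-TZVP; taken as it is, the barrier at B3LYP-D3(BJ)/def2-SVP misses that at B3LYP-D3(BJ)/def2-TZVP by 3.5 kcal/mol; this step is itself among the 35 steps counted.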